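`CC(=O)[C:9]1=[CH:6][CH2:8][S:3](=O)(=O)[CH2:1][CH:10]=[C:4]1C`

C8-S3 and C1-S3 are the two bonds that have to break in `CC(=O)[C:9]1=[CH:6][CH2:8][S:3](=O)(=O)[CH2:1][CH:10]=[C:4]1C>>CC(=O)/[C:9]([CH:6]=[CH2:8])=[C:4](\C)[CH:10]=[CH2:1].O=[S:3]=O`.

The step drawn here, read from left to right, is a cheletropic loss of sulfur dioxide from a 2,7-dihydrothiepine 1,1-dioxide to a hexa-1,3,5-triene whose middle double bond is cis along the chain. In the triene that forms, the chain runs cis through the middle double bond, so the two other groups on that bond, one of them a methyl group, stand cis to each other; whether the bond is labelled E or Z depends only on the priority ranks of its groups.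

What is the molecule on the left? It is a seven-membered ring of six carbons and one sulfur. S3 bears two oxo oxygens and stands between the methylene carbons C8 and C1. C8 is joined to C6, and C1 is joined to C10. The ring double bonds are C6-C9 and C4-C10, and the single bond C9-C4 links them.

What sits at the reacting atoms? C9 carries an acetyl group, bonded through its carbonyl carbon, and C4 carries a methyl group. C6 and C10 each carry one hydrogen.

What stands on the right? There are two separate molecules. One is sulfur dioxide, S3 with two oxygens and no carbon. The other is the open chain C8, C6, C9, C4, C10, C1, with methylene ends at C8 and C1.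

Which bonds are new? No pair of atoms that stood apart in the ring is joined on the product side. C8-C6 rises to a double bond, C10-C1 rises to a double bond, and C9-C4 rises to a double bond. C6-C9 drops to a single bond, and C4-C10 drops to a single bond.

Electronic energies in the gas phase are used throughout; by reaction energy is meant the difference between the separate, relaxed molecules of the two sides; both levels are run on one set of geometries, from B3LYP-D3(BJ)/def2-SVP. The reaction energy of this step is 18.5 kcal/mol at B3LYP-D3(BJ)/def2-SVP, 25.2 kcal/mol at ωB97M-V/def2-TZVP, a shift of +6.7 kcal/mol. For this class (137 counted steps), the same change of level shifts the reaction energy by +7.2 kcal/mol in the median, by +5.3 kcal/mol to +8.6 kcal/mol in eight of ten; this step is among those counted and lies inside that span. For a further step of this class, its reaction energy at B3LYP-D3(BJ)/def2-SVP plus 7.2 kcal/mol stands for the one at ωB97M-V/def2-TZVP, allowing 1.9 kcal/mol, as far as that span reaches from the median; the margin is on the shift between the two levels alone, not on how accurate either level is. Worked on this step, 18.5 kcal/mol plus 7.2 kcal/mol makes 25.7 kcal/mol, where ωB97M-V/def2-TZVP gives 25.2 kcal/mol, a gap of 0.5 kcal/mol, inside the margin.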